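Start with the drawing, `COC(=O)[c:5]1oc(=O)[cH:7][cH:1][cH:2]1.OC[C:3]#[CH:9]>>COC(=O)[C@@:5]12OC(=O)[C@@H:7]([CH:1]=[CH:2]1)[CH:9]=[C:3]2CO`, and with what hangs on the reacting atoms. As drawn, from left to right, this step is a Diels-Alder reaction of a 2-pyrone with an alkyne. In the pyrone `COC(=O)[c:5]1[cH:2][cH:1][cH:7]c(=O)o1`, the ring carbons C5, C2, C1 and C7 make up the diene, and its two ends carry different things. C5 holds the methyl ester group and is bonded to the ring oxygen. C7 holds a hydrogen and is bonded to the lactone carbonyl carbon. C2 and C1 each hold a hydrogen. In the alkyne `[CH:9]#[C:3]CO`, C3 holds the hydroxymethyl group and C9 a hydrogen. Two bonds form. C7-C9 joins the diene end beside the carbonyl to the terminal alkyne carbon, and C5-C3 joins the ester-bearing carbon to the hydroxymethyl-bearing carbon. C2-C5 drops to a single bond, C7-C1 drops to a single bond, and C1-C2 rises to a double bond. The triple bond C9-C3 is a double bond in the product `COC(=O)[C@@:5]12[CH:2]=[CH:1][C@@H:7]([CH:9]=[C:3]1CO)C(=O)O2`. That product has a new six-membered carbon ring, and C5 and C7 are its bridgeheads, linked by three bridges of two atoms each: C2 and C1, C3 and C9, and the ring oxygen with the carbonyl carbon. The ester group and the hydroxymethyl group stand on neighbouring carbons, C5 and C3. The zero of every barrier is the separated molecules; the level is B3LYP-D3(BJ)/def2-SVP throughout, and the kind of energy is electronic; no structure was relaxed in a solvent model: each such model acts on the gas-phase geometries as they are. In the gas phase this step's barrier is 13.6 kcal/mol; in a conductor-like polarizable continuum model of acetonitrile it is 16.2 kcal/mol, and the shift is +2.6 kcal/mol. Taking the 389 counted steps of the class together, the shifts centre on a median of +1.3 kcal/mol, with eight of ten inside +0.4 kcal/mol to +2.2 kcal/mol; this step, itself counted, lies above that span. Should a further step of the class come up, the barrier in the conductor-like model of acetonitrile is estimated as the one in the gas phase plus 1.3 kcal/mol; that estimate has a margin of 0.9 kcal/mol (so far does the span reach from its median); what the margin covers is the shift's spread among the counted steps, not a model's error; at 0.9 kcal/mol the margin is over half of the median's 1.3 kcal/mol: the rule says which way the barrier shifts rather than how far. This step's barrier by the rule is 13.6 kcal/mol plus 1.3 kcal/mol, which is 14.9 kcal/mol; in the conductor-like model of acetonitrile the calculation finds 16.2 kcal/mol, a distance of 1.3 kcal/mol, outside the margin; had nothing been added, 2.6 kcal/mol would lie between the two.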